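Question: for the addition of `C#[N+][NH-]` to `C#Cc1ccc(F)cc1`, what can be meant by the barrier, and how does its value depend on the kind of energy quoted?

Begin with the structures as drawn. In `[CH:6]#[N+:8][NH-:2]` the carbon end C6 carries one hydrogen, the central N8 bears the formal positive charge, and the nitrogen end N2 carries one hydrogen and the formal negative charge. In `Fc1ccc([C:9]#[CH:4])cc1` the alkyne carbon C9 is attached to the fluorophenyl ring, while C4 carries only a hydrogen; the fluorine stands at the opposite end of that ring. The C6-C9 bond forms and the N2-C4 bond forms, so a ring closes, and in `Fc1ccc(-c2cn[nH]c2)cc1` the aryl group stands on a ring carbon between two carbons that each carry a hydrogen. At the transition state the reacting atoms form a ring of five.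

The forecaster reasoned that the three-atom partner should be very reactive. It also thought that joining C6 to the aryl-bearing C9 should be the less easy of the two orientations, so that the climb should lie a little above that of the other one. For the reaction energy, the forecaster argued that two pi bonds would turn into two sigma bonds, that a delocalised ring would appear, and that an energy-rich charged species would be used up; it therefore expected a strongly negative value.

An energy needs a convention: barriers are counted from the separated molecules; unless something else is named they are given in electronic energy, in the gas phase, at ωB97M-V/def2-TZVP//B3LYP-D3(BJ)/def2-SVP. On that footing the saddle point stands as a 10.0 kcal/mol barrier in electronic energy above the separated molecules at ωB97M-V/def2-TZVP//B3LYP-D3(BJ)/def2-SVP in the gas phase. On the height of the climb, the blind forecast of 11.0 kcal/mol for the barrier in electronic energy above the separated molecules at ωB97M-V/def2-TZVP//B3LYP-D3(BJ)/def2-SVP in the gas phase came out 1.0 kcal/mol too high, which counts as a hit. The blind forecast of -76.0 kcal/mol for the reaction energy in electronic energy between the separate, relaxed molecules of the two sides at ωB97M-V/def2-TZVP//B3LYP-D3(BJ)/def2-SVP in the gas phase came out 34.1 kcal/mol too high.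

Now the same saddle point in the other kinds of energy. With the vibrations in their ground state, going from electronic energy to electronic energy with zero-point energy at B3LYP-D3(BJ)/def2-SVP in the gas phase moves the barrier, counted from the separated molecules, by 1.0 kcal/mol, which counts as about the same. One step on, going from electronic energy to enthalpy at B3LYP-D3(BJ)/def2-SVP in the gas phase moves the barrier, counted from the separated molecules, by 0.5 kcal/mol, which counts as about the same. For the free energy, going from electronic energy to free energy (harmonic, 1 atm) at B3LYP-D3(BJ)/def2-SVP in the gas phase raises the barrier, counted from the separated molecules, by 11.6 kcal/mol, and the calculation arrives at a 21.6 kcal/mol barrier in free energy (harmonic, 1 atm) above the separated molecules at ωB97M-V/def2-TZVP//B3LYP-D3(BJ)/def2-SVP in the gas phase. Treating the soft vibrations differently yields a 22.3 kcal/mol barrier in free energy (low modes after Grimme, 1 atm) above the separated molecules at ωB97M-V/def2-TZVP//B3LYP-D3(BJ)/def2-SVP in the gas phase.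

The standard state of a free energy names the fixed concentration or pressure at which every species is counted, and for dissolved species the customary choice is a unit molar concentration in place of a unit gas pressure. With that choice the computed value is a 19.7 kcal/mol barrier in free energy (harmonic, 1 M) above the separated molecules at ωB97M-V/def2-TZVP//B3LYP-D3(BJ)/def2-SVP in the gas phase.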